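Let us start with what the forecaster had in front of it: the two structures, the list of bonds that change, the level, the medium and the question asked. It had no number of any kind, neither a length nor an energy. We draw the same two molecules on the board. Partner A is `[CH-:4]=[NH2+:3]`, which bears N3 and C4, and partner B is `CO/C(C)=[CH:9]/N`, which bears C9 and H9. In partner A, C4 carries a formal negative charge and N3 a formal positive charge, and the two atoms are drawn with a double bond between them. In partner B, C9 carries the amino group and H9, and its double bond runs to a carbon that bears the methoxy group and a methyl group. In the product, C4 holds the former H9, is bonded to C9 and still carries N3. So two bonds form, C4-H9 and C4-C9, while C9-H9 breaks and C4-N3 drops to a single bond.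

The forecaster pictured a carbene insertion into C9-H9. The forecaster reasoned that N3 would donate its lone pair into the empty orbital on C4, and that C4 would be stabilized and nucleophilic. It reasoned that the amino group on C4 would raise the energy of the accepting orbital, and that the hydride-like transfer of H9 would be disfavored. The forecaster judged the alkene electron-rich, and it reasoned that C9 and H9 would offer no compensating electrophilic character. It thought a vinylic bond to hydrogen stronger than an alkyl one. The forecaster concluded that both effects would push the barrier above that of a typical carbene insertion. For the geometry it expected a hydrogen-first insertion, with C4-H9 well formed and C4-C9 still long at the transition state. It expected the transition state to lie in the central region.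

Now to the calculation. What sort of path do we get? The path has a single stage, and the saddle point on that path carries a single imaginary frequency of 1258i cm-1. Which atoms move in that mode? Of the stretching of the three forming and breaking bonds in the imaginary mode, C9-H9 makes up 79%.

How high is the pass? Before we write an energy on the board: unless something else is named, an energy here is an electronic energy at M06-2X/def2-TZVP on geometries from B3LYP-D3(BJ)/def2-SVP in the gas phase, and a barrier is counted from the separated molecules. On the geometries optimised at B3LYP-D3(BJ)/def2-SVP, the saddle point's and those of the minima on both sides, the barrier in electronic energy above the separated molecules in the gas phase comes to 17.9 kcal/mol at B3LYP-D3(BJ)/def2-SVP, 27.0 kcal/mol at ωB97M-V/def2-TZVP and 26.2 kcal/mol at M06-2X/def2-TZVP. The blind forecast of 30.0 kcal/mol for the barrier in electronic energy above the separated molecules at M06-2X/def2-TZVP//B3LYP-D3(BJ)/def2-SVP in the gas phase came out 3.8 kcal/mol too high.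

Next we pull the two partners apart at the saddle point and ask what each one pays. The 4.8 kcal/mol of electronic energy to distort partner A, the 31.1 kcal/mol of electronic energy to distort partner B and the electronic interaction energy of -18.0 kcal/mol between them add up to the barrier of 17.9 kcal/mol in electronic energy above the separated molecules at B3LYP-D3(BJ)/def2-SVP in the gas phase. The electronic distortion energy of partner A at B3LYP-D3(BJ)/def2-SVP in the gas phase, 4.8 kcal/mol, is smaller than that of partner B, 31.1 kcal/mol.

Back to the geometry. Three of the four named atoms, C4, H9 and C9, form a ring at the transition state, and C4-N3 lies outside it. We take the ring one side at a time. The optimised structures give C4-H9 at 1.10 Å at the product end of the path and C4-H9 at 1.21 Å at the transition state. The forecast of 1.30 Å for C4-H9 came out 0.09 Å too long, which counts as a hit.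

On the side that joins the two carbons, we write down C4-C9 at 1.51 Å at the product end of the path and C4-C9 at 2.27 Å at the transition state. The forecast of 2.30 Å for C4-C9 came out 0.03 Å too long, which counts as a hit.

The third side is the bond that partner B gives up, with C9-H9 at 1.10 Å at the reactant end of the path and C9-H9 at 1.45 Å at the transition state.

Next we turn to the electrons. The bond orders are of Wiberg's kind, in the IAO basis and the charges are IAO charges, at B3LYP-D3(BJ)/def2-SVP. The saddle point carries a net charge of 0.02 e on partner A at the transition state and a net charge of -0.02 e on partner B at the transition state. For the bonds themselves the board gets C4-H9 with a bond order of 0.63 at the transition state and C4-C9 with a bond order of 0.47. Beside them stand C9-H9 with a bond order of 0.30 and C4-N3 with a bond order of 1.40.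

How far has each bond come? C4-H9 has covered 66% of the way to its product bond order. C4-C9 has covered 46% of the way to its product bond order. C9-H9 has covered 66% of the way to its product bond order. On average the three forming and breaking bonds stand at 59% of their change in bond order, and the structure has a synchronicity of 0.89 at the transition state.

Where on the path does the saddle point lie? The blind forecast that the transition state would be central holds: the saddle point is central.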